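The reaction as drawn, `Fc1cccc(C[CH:8]=[O+:7][BH3-:1])c1>>Fc1cccc(C[CH2:8][O:7][BH2:1])c1`, places B1 on O7 and a double bond between O7 and C8. As drawn, from left to right, this step is a hydride shift from boron to carbon in the Lewis adduct of a borane and a carbonyl compound. In the reactant `[BH3-:1][O+:7]=[CH:8]Cc1cccc(F)c1`, B1 carries three hydrogens, H1 among them, and a formal negative charge, while O7 bears the formal positive charge. C8 carries one hydrogen and a methylene group, and that methylene group links C8 to a benzene ring with a fluorine meta to the side chain. Between the two drawings, the B1-H1 bond breaks and the H1-C8 bond forms: H1 passes from boron to carbon. C8-O7 drops to a single bond. In the product `[BH2:1][O:7][CH2:8]Cc1cccc(F)c1`, no atom has a formal charge. C8 is now a methylene carbon with two hydrogens, the former H1 one of them, and it is joined to the methylene group on the ring side. O7 stands between C8 and B1, and B1 carries two hydrogens beside O7. Nothing was optimised in a solvent model: the gas-phase geometries are kept, and the energy in such a model is computed on them as they are; every barrier here is an electronic energy at B3LYP-D3(BJ)/def2-SVP; each barrier stands above the reactant at its lowest located minimum. This step has a barrier of 15.5 kcal/mol in the gas phase and one of 17.1 kcal/mol in a conductor-like polarizable continuum model of toluene; that makes a shift of +1.6 kcal/mol. In the class as counted, 257 steps, the barrier shifts by a median of +1.5 kcal/mol, in eight of ten steps by +1.1 kcal/mol to +1.9 kcal/mol; this step, itself counted, lies within that span. Where a further step of this class comes in, the barrier in the gas phase plus 1.5 kcal/mol serves as the estimate of the one in the conductor-like model of toluene; the margin on that is 0.4 kcal/mol, the span's greatest distance from the median; such a margin leaves the continuum model's own error aside. Taking this step as the case, 15.5 kcal/mol plus 1.5 kcal/mol is 17.0 kcal/mol; the calculation in the conductor-like model of toluene gives 17.1 kcal/mol; the two lie 0.1 kcal/mol apart, inside the margin; with nothing added the gap would be 1.6 kcal/mol.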